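Reading the drawing before touching any numbers. The nitrone `C=C/[CH:3]=[N+:2](/C)[O-:5]` has a vinyl group and a hydrogen on C3, a methyl group on N2, and O5 bound to N2. N2 carries the positive formal charge and O5 the negative one. Its partner in the ethyl member, `CC[C:9]#[CH:4]`, is a terminal alkyne with a hydrogen on C4 and the ethyl group on C9. The step as drawn is `C=C/[CH:3]=[N+:2](/C)[O-:5].CC[C:9]#[CH:4]>>C=C[C@H:3]1[N:2](C)[O:5][C:9](CC)=[CH:4]1`. Two bonds form, C3-C4 and O5-C9, and the reacting atoms C3, N2, O5, C9 and C4 make a ring of five atoms at the transition state. C3-N2 drops to a single bond. The drawn product `C=C[C@@H:3]1[CH:4]=[C:9](CC)[O:5][N:2]1C` keeps a double bond between C4 and C9, and the vinyl group stays on C3.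

Across the four members the nitrone stays the same and the group on C9 varies. After ethyl comes cyclopropyl in `[CH:4]#[C:9]C1CC1`, then ethoxy in `[CH:4]#[C:9]OCC` and methoxy in `[CH:4]#[C:9]OC`. The varied group sits directly on a reacting atom, the carbon that takes up O5. The atom bound to C9 gives two pairs: ethyl and cyclopropyl attach through carbon, ethoxy and methoxy through oxygen. In the products of the second pair C9 carries two oxygens, O5 in the ring and the oxygen of the group.

The forecaster pictured O5 as the nucleophilic end of the dipole and C3 as the electrophilic end. An alkoxy group on C9 would push electron density onto C4 and would leave C9 comparatively poor. The forecaster reasoned that this polarization would put O5 opposite the depleted C9 and would put the enriched C4 opposite C3. That match and a raised occupied orbital should give the ethoxy and methoxy members the lowest barriers. The forecaster judged that ethoxy would sit just below methoxy because ethoxy should be a marginally stronger donor with a little more stabilizing contact. The two hydrocarbon groups were expected to be weaker donors on an essentially unpolarized triple bond, with higher barriers. The forecaster argued that cyclopropyl could act a little like a pi donor through its bent ring bonds and could conjugate with the developing double bond. Ethyl should manage only weak donation through its carbon-hydrogen bonds and would have the highest barrier of the four.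

What follows is electronic energy at ωB97M-V/def2-TZVP on geometries from B3LYP-D3(BJ)/def2-SVP in the gas phase, with each barrier counted from the separated molecules, wherever nothing else is named.

The blind forecast that the barriers would rise in the order the ethoxy member, the methoxy member, the cyclopropyl member and the ethyl member holds as far as the calculation tells them apart: in rising order of the barrier in electronic energy above the separated molecules at ωB97M-V/def2-TZVP//B3LYP-D3(BJ)/def2-SVP in the gas phase: the ethoxy member, 12.8 kcal/mol, and the methoxy member, 13.0 kcal/mol, about the same; the ethyl member, 14.5 kcal/mol, and the cyclopropyl member, 14.9 kcal/mol, about the same. The computed barriers span a range of 2.1 kcal/mol between the lowest and the highest value of the barrier in electronic energy above the separated molecules at ωB97M-V/def2-TZVP//B3LYP-D3(BJ)/def2-SVP in the gas phase in the series.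

Now the whole step, from the two molecules to the ring. In rising order of the reaction energy in electronic energy between the separate, relaxed molecules of the two sides at ωB97M-V/def2-TZVP//B3LYP-D3(BJ)/def2-SVP in the gas phase: the ethoxy member, -56.9 kcal/mol; the methoxy member, -55.5 kcal/mol; the ethyl member, -46.8 kcal/mol, and the cyclopropyl member, -46.7 kcal/mol, about the same. Does the reaction energy go along with the barrier here?

Among the four members, in every pair that differs in both, the lower barrier in electronic energy above the separated molecules at ωB97M-V/def2-TZVP//B3LYP-D3(BJ)/def2-SVP in the gas phase goes with the lower reaction energy between the separate, relaxed molecules of the two sides.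

Now O5-C9 at the saddle point. In rising order of the length of O5-C9 at the transition state: the ethyl member, 2.08 Å, and the cyclopropyl member, 2.09 Å, about the same; the methoxy member, 2.16 Å, and the ethoxy member, 2.18 Å, about the same. And the distance at the transition state, does it go along with the barrier?

Among the four members, in every pair that differs in both, the lower barrier in electronic energy above the separated molecules at ωB97M-V/def2-TZVP//B3LYP-D3(BJ)/def2-SVP in the gas phase goes with the longer O5-C9 distance at the transition state.

Now C3-C4, the other new bond. The optimised structures have C3-C4 measuring 2.19 Å at the transition state of the ethyl member and C3-C4 measuring 2.18 Å at the transition state of the cyclopropyl member. In the oxygen-bound pair come C3-C4 measuring 2.19 Å at the transition state of the ethoxy member and C3-C4 measuring 2.20 Å at the transition state of the methoxy member.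

How far have the two new bonds come at that point? Bond orders are Wiberg bond orders in the IAO basis, at B3LYP-D3(BJ)/def2-SVP. Take the ethyl member: C3-C4 has covered 34% of the way to its product bond order at the transition state of the ethyl member, and O5-C9 has covered 31% of the way to its product bond order. Beside it goes the ethoxy member: C3-C4 has covered 33% of the way to its product bond order at the transition state of the ethoxy member, and O5-C9 has covered 27% of the way to its product bond order. The transition state is early in all four members.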